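The forecaster saw the structures, the bonds that change, the level, the medium and the question. It saw no number. It could not see a barrier, an energy or a single distance from the path. I start from the same place, with the drawing: `COCC[C:9](C)=[O+:3][BH3-:5]>>COCC[C@@H:9](C)[O:3][BH2:5]`.

As drawn, from left to right, this step is a hydride shift from boron to carbon in the Lewis adduct of a borane and a carbonyl compound.

I read the left side atom by atom. B5 carries three hydrogens, and H5 is one of them. B5 is also bonded to O3. O3 is doubly bonded to C9 and bears a formal positive charge, while B5 bears a formal negative one. C9 carries a methyl group and a chain of two methylene groups that ends in a methoxy group.

Now the right side. The former H5 sits on C9, and B5 keeps two hydrogens. O3 has two single bonds, one to C9 and one to B5. Neither O3 nor B5 bears a formal charge any more. C9 now has four different neighbours, and the drawing gives it a defined configuration.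

So the drawn changes are settled. H5-C9 forms. B5-H5 breaks. C9-O3 drops to a single bond. I commit to that reading and turn to the forecast.

The forecaster reasoned that the coordinated boron would leave C9 strongly activated toward attack. It reasoned that the coordination would hold the hydrogen close to C9. It assumed that the orientational cost would be paid in the reactant already. The forecaster thought the two alkyl groups on C9 would raise the barrier by a modest amount. It expected the remote ether oxygen to stay a spectator. The forecaster argued that a strong new carbon-hydrogen bond and a full boron-oxygen bond would outweigh the bonds lost. It concluded that the transition state should be early. The boron-hydrogen bond should be only modestly stretched at that point, and the new bond should still be long. The forecaster guessed a figure for the barrier and for each of the two distances.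

Now I need an energy. Unless something else is named, an energy here is an enthalpy at ωB97M-V/def2-TZVP on geometries from B3LYP-D3(BJ)/def2-SVP in the gas phase, and a barrier is counted from the reactant at its lowest located minimum. The climb is the first thing I want, and the calculation gives a barrier of 14.7 kcal/mol in enthalpy above the reactant at its lowest located minimum at ωB97M-V/def2-TZVP//B3LYP-D3(BJ)/def2-SVP in the gas phase. The blind forecast of 9.0 kcal/mol for the barrier in enthalpy above the reactant at its lowest located minimum at ωB97M-V/def2-TZVP//B3LYP-D3(BJ)/def2-SVP in the gas phase was 5.7 kcal/mol too low. For the step as drawn, the energy balance is a reaction energy of -30.9 kcal/mol in enthalpy between the separate, relaxed molecules of the two sides at ωB97M-V/def2-TZVP//B3LYP-D3(BJ)/def2-SVP in the gas phase.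

Next I go to the saddle point itself. It has a single imaginary frequency of 204i cm-1. The path runs in one stage. I ask what moves in that mode. Here, of the stretching of the two forming and breaking bonds in the imaginary mode, H5-C9 makes up 99%, and of the stretching of the two forming and breaking bonds in the imaginary mode, B5-H5 makes up 1%.

I take the forming bond now. Its finished form has H5-C9 measuring 1.10 Å at the product end of the path. The optimised saddle structure has H5-C9 measuring 2.15 Å at the transition state. The forecast of 1.50 Å for H5-C9 was 0.65 Å too short.

Now the bond that breaks. It starts out with B5-H5 measuring 1.23 Å at the reactant end of the path. The same saddle structure has B5-H5 measuring 1.24 Å at the transition state. The forecast of 1.36 Å for B5-H5 was 0.12 Å too long.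

Distances are settled, so I turn to bond orders and charges. Charges are IAO charges and bond orders are Wiberg bond orders in the IAO basis, at B3LYP-D3(BJ)/def2-SVP. The pair that forms and breaks shows a bond order of 0.04 for H5-C9 at the transition state and a bond order of 0.91 for B5-H5. The two bonds around oxygen show a bond order of 1.50 for C9-O3 and a bond order of 0.51 for B5-O3.

The charges come next, one atom at a time. C9 carries 0.42 e on C9 at the reactant end of the path and 0.47 e on C9 at the transition state. B5 carries -0.27 e on B5 at the reactant end of the path and -0.20 e on B5 at the transition state. H5 carries -0.04 e on H5 at the reactant end of the path and -0.03 e on H5 at the transition state.

One question remains: how far have the bonds come? H5-C9 stands at 2% of its change in bond order, and B5-H5 stands at 5% of its change in bond order. The two forming and breaking bonds have made 4% of their change in bond order on average. At the transition state, B5-H5 and H5-C9 are about equally far along. The blind forecast that the transition state would be early holds: the transition state is early.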